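The groups at the reacting atoms can be read directly from the reaction as drawn: `FC(F)[C:7]#[N+:6][S-:4].COC(=O)[C:3]#[C:9]C(F)(F)F>>COC(=O)[c:3]1[c:7](C(F)F)[n:6][s:4][c:9]1C(F)(F)F`. In `FC(F)[C:7]#[N+:6][S-:4]` the carbon C7 carries a difluoromethyl group, a carbon with two fluorine atoms and one hydrogen, and it is joined by a triple bond to N6. N6 bears a formal positive charge and is bonded to the terminal sulfur S4, which bears a formal negative charge and carries no substituent. In `COC(=O)[C:3]#[C:9]C(F)(F)F` the alkyne carbons C3 and C9 each carry one group: C3 holds the methyl ester group, with its carbonyl carbon directly attached, and C9 holds the trifluoromethyl group. Fluorine atoms thus stand one atom away from C7 and from C9, and the two oxygen atoms of the ester stand one atom away from C3.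

As drawn, from left to right, this step is a 1,3-dipolar cycloaddition of a nitrile sulfide to an alkyne.

Two bonds form in this step: C7-C3 joins the nitrile carbon to the alkyne carbon that bears the ester group, and S4-C9 joins the sulfur to the alkyne carbon that bears the trifluoromethyl group. Neither partner loses a bond outright. Two bonds change their order: C7-N6 is drawn triple on the left and as a bond of the ring on the right, and C3-C9 is likewise drawn triple on the left and as a bond of the ring on the right. The formal charges drawn on N6 and S4 are absent from the product.

The product `COC(=O)[c:3]1[c:7](C(F)F)[n:6][s:4][c:9]1C(F)(F)F` is a five-membered ring of three carbons, one nitrogen and one sulfur. Going round it, the atoms run C3, C7, N6, S4, C9 and back to C3. Each substituent stays on its carbon: the ester group on C3, the difluoromethyl group on C7 and the trifluoromethyl group on C9. The ester group therefore stands between the two fluorinated groups, on the neighbouring ring carbon of each. N6 and S4 carry no substituent in the ring, and S4 is bonded to N6 and C9.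

A bond's progress is the share made of its change in Wiberg bond order from end to end of the path; the energies, electronic, in the gas phase, at B3LYP-D3(BJ)/def2-SVP, count from the complex of the two partners. 7.5 kcal/mol is the barrier, -83.4 kcal/mol the reaction energy. At the saddle point C7-C3 measures 2.42 Å (bond order 0.18) and S4-C9 measures 2.64 Å (bond order 0.24). At the saddle point the two forming bonds have come 17% of their way on the mean; its class, 205 steps computed alike, has a median of 18%, with eight of ten from 16% to 20%: this step lies at the lower edge of that span, within a point of its end. Cut in two at their median reaction energy, -75.4 kcal/mol, these steps part so: the more downhill half has its saddle points at a median of 17%, the other half at 19%: in this class the bonds have come less far at the saddle points of the more downhill steps; this step is of the more downhill half. Three classes computed alike, in the order of their median reaction energies, each with that median and with the median of how far the bonds have come at its saddle points: this step's class, 205 steps: -75.4 kcal/mol, 18%; a transfer of two hydrogens from an amine borane to an imine, 36 steps: -19.1 kcal/mol, 38%; a [2+2] cycloreversion of a cyclobutanone to a ketene and an alkene, 32 steps: +22.7 kcal/mol, 52%. On a next step of this step's class allow for 2 points to either side of the class's median: eight of ten or more of its steps lie within that; less far the more downhill that next step is. B3LYP-D3(BJ)/def2-SVP puts this step's reaction energy too high: on the same geometries ωB97M-V/def2-TZVP gives -93.8 kcal/mol. At ωB97M-V/def2-TZVP the median reaction energy for this step's class would be about -83 kcal/mol in place of -75.4 kcal/mol.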